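The reactant `N#C[C@H:7]1CN=C[NH:3]1` is a five-membered ring with two nitrogen atoms. C7 is a ring carbon that carries the cyano group and the hydrogen H7. Its ring neighbour N3 is an amine nitrogen with one hydrogen of its own. On its other side N3 is bonded to the ring carbon that holds the double bond to the second nitrogen.

What has to happen? The labelled reaction is `N#C[C@H:7]1CN=C[NH:3]1>>N#C[C-:7]1CN=C[NH2+:3]1`. C7-H7 breaks and N3-H7 forms. C7 and N3 are directly bonded, so the three reacting atoms make a ring of three atoms at the transition state. In the product `N#C[C-:7]1CN=C[NH2+:3]1` a formal negative charge stands on C7 and a formal positive charge on N3.

What would one expect from the structures alone? The forecaster reasoned that separated charges would find no outside support in the gas phase. It reasoned that the cyano group could take up only part of the negative charge, so the product should lie high in energy. The forecaster thought that a hydrogen bridging two bonded atoms would overlap poorly with both, and it expected a costly crossing from that alone. From the two costs it guessed the height of the barrier. The forecaster argued that the transition state should be displaced toward the product. It expected C7-H7 to change before N3-H7, since the hydrogen would have to leave the carbon before it could come within bonding reach of the nitrogen. The forecaster pictured a single passage that would show no plateau.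

Two conventions come before any number. For the energies, the level is B3LYP-D3(BJ)/def2-SVP in the gas phase and the energies are given in electronic energy, unless something else is named; a barrier is counted from the minimum at the reactant end of the path. For the bonds, by bond order is meant the Wiberg bond order in the IAO basis, by charge the IAO charge.

Where does H7 stand near the start of the stretch? The calculation gives that at 16% of the stretch of the path in which the bonds change the electronic energy at B3LYP-D3(BJ)/def2-SVP in the gas phase is 50.6 kcal/mol above the minimum at the reactant end of the path, with N3-H7 at 1.46 Å (bond order 0.10), C7-H7 at 1.17 Å (0.78).

Next to look at is the top of the path and where it lies. On its position: the blind forecast that the transition state would be late holds: judged by how far the bond changes have come, the transition state is late.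

How high is the top? The calculation gives a barrier of 75.7 kcal/mol in electronic energy above the minimum at the reactant end of the path at B3LYP-D3(BJ)/def2-SVP in the gas phase. The second level, on the same geometry, gives a barrier of 77.1 kcal/mol in electronic energy above the minimum at the reactant end of the path at ωB97M-V/def2-TZVP//B3LYP-D3(BJ)/def2-SVP in the gas phase. On the height: the blind forecast of 58.0 kcal/mol for the barrier in electronic energy above the minimum at the reactant end of the path at B3LYP-D3(BJ)/def2-SVP in the gas phase came out 17.7 kcal/mol too low.

Which of the two bonds moves ahead of the other? On the sequence: the blind forecast that C7-H7 would change before N3-H7 along the path stays open: the calculation does not settle it.

Is there any pause on the way across? On the course of the path: the forecast that the path would run in one stage holds: along the path the bonds change in one stage.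

What remains is the product end, where the thing to look at is H7 on the nitrogen and the carbon that it has left. The calculation gives that at 98% of the stretch of the path in which the bonds change the electronic energy at B3LYP-D3(BJ)/def2-SVP in the gas phase is 67.5 kcal/mol above the minimum at the reactant end of the path, with N3-H7 at 1.03 Å (bond order 0.81), C7-H7 at 1.76 Å (0.04).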